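`O=[S@@:5]1[CH2:8][CH:1]=[CH:4][CH2:9][O:3]1>>O=[S:5]=[O:3].[CH2:8]=[CH:1][CH:4]=[CH2:9]`

`O=[S@:5]1[CH2:8][C:1](c2ccccc2F)=[CH:4][CH2:9][O:3]1>>O=[S:5]=[O:3].Fc1ccccc1[C:1](=[CH2:8])[CH:4]=[CH2:9]`

Taken from left to right as drawn, the one reaction is a retro-hetero-Diels-Alder loss of sulfur dioxide from a sultine to a diene and so is the other.

The single change between the two structures is the group on C1: the hydrogen member carries a hydrogen atom there, the 2-fluorophenyl member a 2-fluorophenyl group. On the left-hand side of each reaction stands one molecule, a six-membered ring of S5, C8, C1, C4, C9 and O3, with an oxygen outside the ring doubly bonded to S5 and a double bond between C1 and C4. On the right-hand side stand two molecules: sulfur dioxide, which holds S5 and O3, and a diene with the chain C8, C1, C4, C9. In both members C8-S5 breaks and C9-O3 breaks. C8-C1, C4-C9 and O3-S5 each rise to a double bond, and C1-C4 drops to a single bond. The changed group sits on C1 on both sides. C1 is itself an atom whose bonds change, in C8-C1 and C1-C4, and it stands next to C8, an end of the broken C8-S5. On the right-hand side C1 is an inner carbon of the diene. In the 2-fluorophenyl member the fluorine stands on the ring carbon adjacent to the one bonded to C1.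

The reaction energies compared are electronic ones, for the gas phase; one definition serves both members: right-hand side less left-hand side, taken between the separate, relaxed molecules of the two sides; a difference of 1.0 kcal/mol or less is too close to call; above that, the lower reaction energy is the more negative or less positive one; the structures of reactants and products were optimised once, at B3LYP-D3(BJ)/def2-SVP, and both levels use them.

The hydrogen member has a reaction energy of 14.4 kcal/mol at B3LYP-D3(BJ)/def2-SVP, the 2-fluorophenyl member one of 17.2 kcal/mol; the hydrogen member's reaction energy is the lower of the two, by 2.8 kcal/mol.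

The hydrogen member's reaction energy at ωB97M-V/def2-TZVP amounts to 8.8 kcal/mol, the 2-fluorophenyl member's to 10.6 kcal/mol, so that the hydrogen member lies 1.8 kcal/mol lower.

Subtracting the hydrogen member's reaction energy from the 2-fluorophenyl member's gives the energy of a formal exchange: the 2-fluorophenyl member's reaction forwards, the hydrogen member's backwards.

Putting ωB97M-V/def2-TZVP in place of B3LYP-D3(BJ)/def2-SVP shifts the hydrogen member's reaction energy by -5.6 kcal/mol and the 2-fluorophenyl member's by -6.6 kcal/mol; the difference reads +2.8 kcal/mol at B3LYP-D3(BJ)/def2-SVP and +1.8 kcal/mol at ωB97M-V/def2-TZVP and so changes by 1.0 kcal/mol.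

From 221 reactions of this class 240 pairs were formed and counted: the median sizes are 5.6 kcal/mol for the shift of a reaction energy and 0.4 kcal/mol for the change of a difference; in eight pairs out of ten the change stays at 1.4 kcal/mol or less; for the 132 pairs that can be ranked at B3LYP-D3(BJ)/def2-SVP, the ranking at ωB97M-V/def2-TZVP is the same in 105, reversed in none and too close to call in 27; this pair was itself counted.

Looking ahead to the next pair of this class, the difference at ωB97M-V/def2-TZVP can be put equal to the one at B3LYP-D3(BJ)/def2-SVP, a rule that is off by 1.4 kcal/mol or less eight times out of ten; the lower member stays the lower in 105 of 132 pairs that can be ranked; single reaction energies are shifted at least twice as much, 5.6 kcal/mol against 0.4 kcal/mol in the median; agreement between the two settings is counted; the accuracy of either level is a separate matter.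

This pair's own difference changes by 1.0 kcal/mol between the two settings, within the rule's 1.4 kcal/mol; and the hydrogen member keeps the lower reaction energy from B3LYP-D3(BJ)/def2-SVP to ωB97M-V/def2-TZVP.

How often such an estimate holds was counted on some computed cases of the class; for further cases it may hold less often.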